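`COC(OC)[N+:9]([B-:6](Cl)(Cl)[CH2:7][CH:5]=[CH2:8])=[CH2:4]`

Boron B6 carries two chlorine atoms, and next to it stands N9 with a dimethoxymethyl group. N9 is joined by a double bond to the methylene carbon C4. B6 also holds an allyl group through C7, whose double bond runs from C5 to the methylene end C8. Formal charges sit on both central atoms: plus on N9, minus on B6. The step as drawn is `COC(OC)[N+:9]([B-:6](Cl)(Cl)[CH2:7][CH:5]=[CH2:8])=[CH2:4]>>COC(OC)[N:9]([B:6](Cl)Cl)[CH2:4][CH2:8][CH:5]=[CH2:7]`.

Which bonds change? C8-C4 forms and C7-B6 breaks. C8-C5 drops to a single bond, C5-C7 rises to a double bond, and N9-C4 drops to a single bond. The right-hand structure carries no formal charges. The step drawn here, read from left to right, is a transfer of the allyl group from boron to the imine carbon within the adduct of an allylborane with an imine, over a ring of six, giving an aminoborane. At the saddle point the reacting atoms form a ring of six atoms, lying roughly as in the boat form of cyclohexane.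

How high is the saddle point, and what energy separates product and reactant? The level is B3LYP-D3(BJ)/def2-SVP in the gas phase, the energies are given in electronic energy and a barrier is counted from the reactant at its lowest located minimum, unless something else is named. The saddle point and the minima on both sides were optimised at this level, and every other level here is a single point on those geometries. The calculation gives a barrier that comes to 12.1 kcal/mol above the reactant at its lowest located minimum, in electronic energy at B3LYP-D3(BJ)/def2-SVP in the gas phase. Beside it stands a reaction energy that comes to -22.9 kcal/mol between the reactant and the product, each at its lowest located minimum, in electronic energy at B3LYP-D3(BJ)/def2-SVP in the gas phase.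

What does the dispersion term contribute? One level has the same basis set and the same functional minus that term, and it gives a barrier that comes to 13.0 kcal/mol above the reactant at its lowest located minimum, in electronic energy at B3LYP/def2-SVP//B3LYP-D3(BJ)/def2-SVP in the gas phase. For the product it gives a reaction energy that comes to -26.5 kcal/mol between the reactant and the product, each at its lowest located minimum, in electronic energy at B3LYP/def2-SVP//B3LYP-D3(BJ)/def2-SVP in the gas phase. At B3LYP-D3(BJ)/def2-SVP, in electronic energy, the D3(BJ) dispersion term moves the barrier, counted from the reactant at its lowest located minimum, by 0.9 kcal/mol: the two values count as about the same.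

What comes of changing the basis set alone? The step then shows a barrier that comes to 11.6 kcal/mol above the reactant at its lowest located minimum, in electronic energy at B3LYP-D3(BJ)/6-31G(d)//B3LYP-D3(BJ)/def2-SVP in the gas phase. The product side shows a reaction energy that comes to -22.1 kcal/mol between the reactant and the product, each at its lowest located minimum, in electronic energy at B3LYP-D3(BJ)/6-31G(d)//B3LYP-D3(BJ)/def2-SVP in the gas phase. In electronic energy in the gas phase, the change from B3LYP-D3(BJ)/def2-SVP to B3LYP-D3(BJ)/6-31G(d)//B3LYP-D3(BJ)/def2-SVP moves the barrier, counted from the reactant at its lowest located minimum, by 0.5 kcal/mol: the two values count as about the same.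

Three levels remain, each with a functional of its own; what does each give? The one that keeps the basis set of the geometry's level yields a barrier that comes to 13.8 kcal/mol above the reactant at its lowest located minimum, in electronic energy at ωB97X-D/def2-SVP//B3LYP-D3(BJ)/def2-SVP in the gas phase. With it comes a reaction energy that comes to -24.9 kcal/mol between the reactant and the product, each at its lowest located minimum, in electronic energy at ωB97X-D/def2-SVP//B3LYP-D3(BJ)/def2-SVP in the gas phase. In electronic energy in the gas phase, the change from B3LYP-D3(BJ)/def2-SVP to ωB97X-D/def2-SVP//B3LYP-D3(BJ)/def2-SVP raises the barrier, counted from the reactant at its lowest located minimum, by 1.7 kcal/mol. A triple-zeta level yields a barrier that comes to 10.7 kcal/mol above the reactant at its lowest located minimum, in electronic energy at PBE0-D3(BJ)/def2-TZVP//B3LYP-D3(BJ)/def2-SVP in the gas phase. Its product side stands at a reaction energy that comes to -24.2 kcal/mol between the reactant and the product, each at its lowest located minimum, in electronic energy at PBE0-D3(BJ)/def2-TZVP//B3LYP-D3(BJ)/def2-SVP in the gas phase. In electronic energy in the gas phase, the change from B3LYP-D3(BJ)/def2-SVP to PBE0-D3(BJ)/def2-TZVP//B3LYP-D3(BJ)/def2-SVP lowers the barrier, counted from the reactant at its lowest located minimum, by 1.4 kcal/mol. The last level yields a barrier that comes to 15.0 kcal/mol above the reactant at its lowest located minimum, in electronic energy at M06-2X/6-311+G(d,p)//B3LYP-D3(BJ)/def2-SVP in the gas phase. Its product side stands at a reaction energy that comes to -21.1 kcal/mol between the reactant and the product, each at its lowest located minimum, in electronic energy at M06-2X/6-311+G(d,p)//B3LYP-D3(BJ)/def2-SVP in the gas phase. In electronic energy in the gas phase, the change from B3LYP-D3(BJ)/def2-SVP to M06-2X/6-311+G(d,p)//B3LYP-D3(BJ)/def2-SVP raises the barrier, counted from the reactant at its lowest located minimum, by 2.9 kcal/mol.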